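I begin with the molecule as drawn, `CC(N)(C=O)CO`. With labels it is `C[C:9](N)([CH:3]=[O:2])[CH2:7][OH:5]`. I read it outward from C9. C9 carries four groups. One is a methyl group. One is an amino group. One is the aldehyde carbon C3, double-bonded to O2. One is the methylene carbon C7, and C7 carries the hydroxyl oxygen O5. C3 and O5 hang on two different arms of C9.

What does the opening step change? In step 1 C3-O5 forms and C9-C3 and C7-O5 break. I commit to that and name what it touches. The atoms involved are C3, C9, C7 and O5. In the reactant they make an open string: C3 to C9, C9 to C7, C7 to O5. A bond between the two ends of the string closes a loop. At the saddle point the reacting atoms form a ring of four atoms.

How long are the three changing bonds in that picture? The optimised saddle point shows 1.60 Å for C3-O5 and 1.85 Å for C9-C3 and 1.97 Å for C7-O5 at the saddle point of step 1. Lengths are one measure. Bond orders are the other. A word on them: bond orders are Wiberg bond orders in the IAO basis and charges are IAO charges, at B3LYP-D3(BJ)/def2-SVP on the data set's geometries. How much of each bond is there at the saddle point? I find C3-O5 with a bond order of 0.67 at the saddle point of step 1, C9-C3 with a bond order of 0.53 and C7-O5 with a bond order of 0.38. The ring has a fourth side, the bond between C9 and C7. It is drawn single in the reactant. The computed picture has C9-C7 with a bond order of 1.24 at the saddle point of step 1.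

Now the product side: `C=C(C)N` and `O=CO`. With labels they are `C[C:9](N)=[CH2:7]` and `[O:2]=[CH:3][OH:5]`. One molecule on the reactant side, two on the product side. I read the three-carbon fragment. C9 has its methyl group and its amino group. Between the reactant and this product C9-C7 rises to a double bond. C7 is now a terminal methylene carbon with no oxygen on it. The other molecule has one carbon, C3. C3 is double-bonded to O2 and single-bonded to the hydroxyl oxygen O5. The hydroxyl group has changed carbons: it was on C7 in the reactant and is on C3 in the product. Good. That step is fixed in my head.

Before I carry any label onward, a caution.

Labels run through the whole chain; which of several like atoms carries a label into the next step is our convention and no finding.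

Now the second step. Its reactant side is the pair I just drew. Each molecule has one double bond. What changes between this pair and the next structure? In step 2 C9-C3 and C7-O2 form. I name the atoms: C9, C3, O2 and C7. At the saddle point the reacting atoms form a ring of four atoms. How long are the two new contacts there? The saddle point has 1.92 Å for C9-C3 and 2.01 Å for C7-O2 at the saddle point of step 2. And in bond orders? There I read C9-C3 with a bond order of 0.45 and C7-O2 with a bond order of 0.35. What of the two double bonds? The calculation finds C9-C7 with a bond order of 1.23 and C3-O2 with a bond order of 1.23.

The product side is one molecule, `CC1(N)COC1O`, with labels `C[C:9]1(N)[CH:3]([OH:5])[O:2][CH2:7]1`. It holds a ring of four atoms. Going round it I read C9, C3, O2, C7 and back to C9. Between the reactants and this product C9-C7 drops to a single bond. C3-O2 drops to a single bond too. C9 has its methyl and amino groups outside the ring. C3 has the hydroxyl oxygen O5 outside the ring.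

What has changed over the whole chain?

From the first structure to the last, by the labels: C3-O5 and C7-O2 are there at the end and were not at the start; C7-O5 was there at the start and is not at the end; C9-C3 breaks and forms again on the way.

The structures are done. How high do the two saddle points stand? Where does the ring product lie against the open molecule?

A barrier counts from the side before its step, each molecule optimised on its own, and stands, like every energy here, at B3LYP-D3/TZVP in the gas phase; all are electronic energies, without zero-point or thermal corrections.

Energies: the RGD1 data set's own, at B3LYP-D3/TZVP; bond orders and charges: ours, at B3LYP-D3(BJ)/def2-SVP on its geometries; the set tied each saddle point to its reaction by a trained classifier and reports no path followed from any of them at a DFT level.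

No number here says that a molecule would take this road. Each step stands in the data set as an entry of its own, and we have laid them end to end: one entry's product side is the next entry's reactant side, and its energies in the two entries agree within 0.05 kcal/mol.

The profile in kcal/mol, heights counted from the starting molecule: step 1, a barrier of 58.7 to a saddle point at 58.7, products at 2.8; step 2, a barrier of 61.4 to a saddle point at 64.2, product at 14.5.

Now I ask where the top of this road is and which barrier stands out. The largest barrier is step 2's, 61.4 kcal/mol; the largest rise, 64.2 kcal/mol, runs from the starting molecule to step 2's saddle point; both end at that saddle point: judged by electronic energy, no step of this chain is called the slowest. On the top: the highest point of this chain is the saddle point of step 2, 64.2 kcal/mol above the starting molecule. At the pair of molecules in the middle I look both ways: from the products of step 1 the way back is lower than the way on: 55.9 kcal/mol back over step 1's saddle point, 61.4 kcal/mol on over step 2's.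

Next comes the bookkeeping: how the heights hang on one another and where this road stops. From the starting molecule to the saddle point of step 2 this chain rises by 64.2 kcal/mol: the largest rise from any of its points to a later saddle point. For the second step: step 2's barrier, 61.4 kcal/mol, is counted from the products of step 1, which lie 2.8 kcal/mol above the starting molecule: so the saddle point of step 2 lies 64.2 kcal/mol above the starting molecule. And the close: this chain ends 14.5 kcal/mol above the starting molecule.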